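`Clc1ccc([CH:9]=[N+:8]=[N-:4])cc1.C1CC1[C:5]#[CH:7]`

The group on C9 is the one change between the two reactions: `Clc1ccc([CH:9]=[N+:8]=[N-:4])cc1` carries a 4-chlorophenyl group there and `CC(=O)[CH:9]=[N+:8]=[N-:4]` an acetyl group. Both meet the same partner, `C1CC1[C:5]#[CH:7]`. The 4-chlorophenyl member is drawn as `Clc1ccc([CH:9]=[N+:8]=[N-:4])cc1.C1CC1[C:5]#[CH:7]>>Clc1ccc([C@@H:9]2[N:8]=[N:4][C:5](C3CC3)=[CH:7]2)cc1`, and the acetyl member leads in the same way to `CC(=O)[C@@H:9]1[N:8]=[N:4][C:5](C2CC2)=[CH:7]1`. Reading the drawing, C9-C7 forms and N4-C5 forms, which closes a ring of five atoms in the product, C9-N8 drops to a single bond, and C5-C7 drops from a triple to a double bond. The varied group stands directly on C9, an atom that gains a new bond.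

Three questions are open. What does exchanging one group for the other do to the barrier? At the transition state, how far have the new bonds come, and what charge does C9 carry? Where does each step end?

The energies need a common footing: unless something else is named, barriers are counted from the complex of the two partners and given in electronic energy, in the gas phase, at ωB97M-V/def2-TZVP//B3LYP-D3(BJ)/def2-SVP. In the calculation, from the acetyl member to the 4-chlorophenyl member the barrier in electronic energy above the complex of the two partners at ωB97M-V/def2-TZVP//B3LYP-D3(BJ)/def2-SVP in the gas phase goes down by 2.1 kcal/mol, from 22.4 kcal/mol to 20.3 kcal/mol.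

Now to each transition state. In both members the reacting atoms form a ring of five atoms. The acetyl member's structure is s-trans: the non-reacting carbonyl group on C9 has its oxygen on the side of its bond to C9 away from the double bond C9-N8. As for the place on the path, the transition state is early in both members.

For bonds and charges, by bond order is meant the Wiberg bond order in the IAO basis, by charge the IAO charge, at B3LYP-D3(BJ)/def2-SVP. The group sits on C9, and the bond to ask about is C9-C7, then N4-C5: how far has each come, and how evenly do they change? Across the pair, the two members are about the same in the mean share of their change in bond order that the two forming bonds have made, the charge on N4, the charge on C7, the charge on C5 and the synchronicity, all at the transition state.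

C9 itself, the atom that bears the group, comes next: the charge on C9 at the transition state of the acetyl member, -0.16 e, is more negative than that at the transition state of the 4-chlorophenyl member, -0.12 e.

At the end of the path, with the ring closed, the reaction energy in electronic energy between the minima at the two ends of the path at ωB97M-V/def2-TZVP//B3LYP-D3(BJ)/def2-SVP in the gas phase for the 4-chlorophenyl member, -49.2 kcal/mol, is lower than that for the acetyl member, -45.0 kcal/mol.

The barriers can also be read from the method that supplied the geometries. There the acetyl member has a 20.2 kcal/mol barrier in electronic energy above the complex of the two partners at B3LYP-D3(BJ)/def2-SVP in the gas phase for the acetyl member. The 4-chlorophenyl member has an 18.6 kcal/mol barrier in electronic energy above the complex of the two partners at B3LYP-D3(BJ)/def2-SVP in the gas phase for the 4-chlorophenyl member.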